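`COc1ccc([CH:1]=[N+:9]=[N-:7])cc1.FC(F)[C:3]#[CH:5]`

Notes to self. C1 is the diazo carbon: it carries one hydrogen and the para-methoxyphenyl ring, and it is bonded to N9, which is bonded to the terminal nitrogen N7. On the other partner, C3 carries the difluoromethyl group and C5 carries a hydrogen, with a triple bond between them. The reaction as drawn: `COc1ccc([CH:1]=[N+:9]=[N-:7])cc1.FC(F)[C:3]#[CH:5]>>COc1ccc([C@H:1]2[N:9]=[N:7][C:3](C(F)F)=[CH:5]2)cc1`. As drawn, from left to right, this step is a 1,3-dipolar cycloaddition of a diazo compound to an alkyne. Two bonds form, C1-C5 and N7-C3. C1-N9 drops to a single bond, and C3-C5 drops from a triple to a double bond. The drawn product holds a five-membered ring.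

The forecaster reasoned that the para-methoxyphenyl group would raise the highest occupied orbital of the diazo partner. It reasoned that the difluoromethyl group would lower the lowest unoccupied orbital of the alkyne. The forecaster expected a good frontier-orbital match from that pairing. It expected a cost from the bending of the linear alkyne carbons and from the diazo unit's loss of linearity. The forecaster concluded that the barrier should come from a balance of the two. For the overall energy, the forecaster reasoned that two pi bonds would be traded for two new sigma bonds. It expected the lost stabilisation of the dipole to temper that gain. It still expected a negative reaction energy.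

A convention for these notes: unless something else is named, an energy here is an electronic energy at ωB97M-V/def2-TZVP on geometries from B3LYP-D3(BJ)/def2-SVP in the gas phase and a barrier is counted from the separated molecules. The calculation places the saddle point at a barrier that comes to 11.7 kcal/mol in electronic energy above the separated molecules at ωB97M-V/def2-TZVP//B3LYP-D3(BJ)/def2-SVP in the gas phase. The blind forecast of 13.0 kcal/mol for the barrier in electronic energy above the separated molecules at ωB97M-V/def2-TZVP//B3LYP-D3(BJ)/def2-SVP in the gas phase was 1.3 kcal/mol too high, which counts as a hit.

Next, the kinds of energy, one at a time. Zero-point energy brings a barrier that comes to 12.6 kcal/mol in electronic energy with zero-point energy above the separated molecules at ωB97M-V/def2-TZVP//B3LYP-D3(BJ)/def2-SVP in the gas phase. Enthalpy comes next, with a barrier that comes to 12.3 kcal/mol in enthalpy above the separated molecules at ωB97M-V/def2-TZVP//B3LYP-D3(BJ)/def2-SVP in the gas phase. Free energy in its harmonic form gives a barrier that comes to 24.5 kcal/mol in free energy (harmonic, 1 atm) above the separated molecules at ωB97M-V/def2-TZVP//B3LYP-D3(BJ)/def2-SVP in the gas phase. Treating the low modes after Grimme yields a barrier that comes to 25.9 kcal/mol in free energy (low modes after Grimme, 1 atm) above the separated molecules at ωB97M-V/def2-TZVP//B3LYP-D3(BJ)/def2-SVP in the gas phase. The standard state of a free energy is the fixed concentration at which each dissolved species is counted. A change of standard state gives a barrier that comes to 24.0 kcal/mol in free energy (low modes after Grimme, 1 M) above the separated molecules at ωB97M-V/def2-TZVP//B3LYP-D3(BJ)/def2-SVP in the gas phase, and the harmonic treatment on that same footing gives a barrier that comes to 22.6 kcal/mol in free energy (harmonic, 1 M) above the separated molecules at ωB97M-V/def2-TZVP//B3LYP-D3(BJ)/def2-SVP in the gas phase.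

So far each count starts from the separated molecules. The complex of the two partners is the other zero. Counted from there, the computed saddle point has a barrier that comes to 16.6 kcal/mol in electronic energy above the complex of the two partners at ωB97M-V/def2-TZVP//B3LYP-D3(BJ)/def2-SVP in the gas phase. Its free-energy counterpart, with the Grimme treatment, is a barrier that comes to 18.1 kcal/mol in free energy (low modes after Grimme, 1 atm) above the complex of the two partners at ωB97M-V/def2-TZVP//B3LYP-D3(BJ)/def2-SVP in the gas phase. Counted from the complex of the two partners the barrier in electronic energy at B3LYP-D3(BJ)/def2-SVP in the gas phase is 6.7 kcal/mol higher than counted from the separated molecules. Keep basis-set superposition in mind: with a double-zeta basis, partners that sit close use each other's basis functions, so the complex and the saddle point both come out a few kcal/mol too low relative to the separated molecules.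

Now, where the step leads. The path ends with a reaction energy that comes to -46.6 kcal/mol in electronic energy between the minima at the two ends of the path at B3LYP-D3(BJ)/def2-SVP in the gas phase. The triple-zeta calculation has a reaction energy that comes to -52.4 kcal/mol in electronic energy between the minima at the two ends of the path at ωB97M-V/def2-TZVP//B3LYP-D3(BJ)/def2-SVP in the gas phase. The two sides show a reaction energy that comes to -57.3 kcal/mol in electronic energy between the separate, relaxed molecules of the two sides at ωB97M-V/def2-TZVP//B3LYP-D3(BJ)/def2-SVP in the gas phase. The blind forecast of -50.0 kcal/mol for the reaction energy in electronic energy between the separate, relaxed molecules of the two sides at ωB97M-V/def2-TZVP//B3LYP-D3(BJ)/def2-SVP in the gas phase was 7.3 kcal/mol too high.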